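Reading `C[Si](C)(C)[C:8]1=[CH:1][CH2:7][S:5][CH:4]=[CH:3]1>>C[Si](C)(C)/[C:8]([CH:1]=[CH2:7])=[CH:3]/[CH:4]=[S:5]`, the one bond that has to break is S5-C7, and no new bond has to be made. Everything else is a reshuffle of double bonds. S5-C4 rises to a double bond, C7-C1 rises to a double bond, and C8-C3 rises to a double bond. C1-C8 drops to a single bond, and C3-C4 drops to a single bond.

The reactant is a six-membered ring with one sulfur in it. Going round the ring, S5 is joined to C4 and to C7, C4 to C3, C3 to C8, C8 to C1, and C1 to C7. C7 is the saturated carbon, the methylene of the ring, and C8 carries the trimethylsilyl group. That group stays on C8 on both sides of the arrow, and nothing at silicon changes. On the product side the ring is gone: S5 ends as a thiocarbonyl sulfur on C4, and C7 ends as a methylene end on C1. A chain of carbons, C7, C1, C8, C3 and C4, now runs out to S5.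

The step drawn here, read from left to right, is a six-electron ring opening of a 2H-thiopyran, in which the bond from sulfur to the saturated ring carbon breaks, to an open-chain thiocarbonyl compound with a cis middle double bond. Along the path the bonds change in one stage. For someone who makes such compounds, the practical matter is what S5-C7 costs to break. Unless the sentence names something else, read every energy as electronic energy at B3LYP-D3(BJ)/def2-SVP in the gas phase and every barrier as measured from the minimum at the reactant end of the path. Bond orders are Wiberg bond orders in the IAO basis.

What do S5-C7 and the energy look like at a point on the way up? The point at 28% of the stretch of the path in which the bonds change has an electronic energy at B3LYP-D3(BJ)/def2-SVP in the gas phase of 18.3 kcal/mol above the minimum at the reactant end of the path, with 2.23 Å for S5-C7 (bond order 0.77). Where along the stretch does S5-C7 pass its midpoint? S5-C7 reaches half of its change at 46% of the stretch of the path in which the bonds change.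

Now the saddle point between the two ends. Where does the transition state lie? 65% of that stretch lies before the transition state. How high does it stand? This step has to get over a 25.1 kcal/mol barrier above the minimum at the reactant end of the path, in electronic energy at B3LYP-D3(BJ)/def2-SVP in the gas phase. Beside that number stands a 33.1 kcal/mol barrier above the minimum at the reactant end of the path, in electronic energy at ωB97M-V/def2-TZVP//B3LYP-D3(BJ)/def2-SVP in the gas phase. How far has the bond change come at that point? Judged by how far the bond change has come at the transition state, 75% (under 40% early, over 60% late), the transition state is late; the per cent of the stretch says where it lies on the way, which is another measure.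

The bond to look at past the transition state is S5-C7 once more. What is left of it there? The point at 76% of the stretch of the path in which the bonds change has an electronic energy at B3LYP-D3(BJ)/def2-SVP in the gas phase of 24.8 kcal/mol above the minimum at the reactant end of the path, with 2.72 Å for S5-C7 (bond order 0.21). At 76% of that stretch the path is not yet at its end: the energy there lies 2.7 kcal/mol above the minimum at the product end of the path. For the whole step the calculation gives a 22.1 kcal/mol reaction energy between the minima at the two ends of the path, in electronic energy at B3LYP-D3(BJ)/def2-SVP in the gas phase.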